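Student: How far does a forecast made from the drawn structures alone get with the addition of `CNC#N` to `C/C=C\O`?

Tutor: The forecaster reasoned that a single bond adding to a double bond in a ring of four reacting atoms should be a difficult event. It reasoned that orbital overlap in such a ring would be poor, and that the single bond would have to be given up to a great extent before the new bonds could pay anything in return. For that reason it expected a barrier above that of an ordinary polar addition.

Let me set the structures beside that. The labelled reaction is `C[NH:5][C:6]#N.C/[CH:7]=[CH:3]\O>>C[CH:7]([C:6]#N)[CH:3](O)[NH:5]C`. In the reactants N5 is bonded to the cyano carbon C6, and C7 and C3 share the double bond of the enol, with the hydroxyl group on C3 and a methyl group on C7. In the product, `C[NH:5][CH:3](O)[CH:7](C)[C:6]#N`, C6 sits on C7 and N5 sits on C3. So C6-C7 forms, N5-C3 forms and N5-C6 breaks, and the four atoms N5, C6, C7 and C3 make up the ring at the saddle point.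

On the two new bonds, the forecaster argued that the oxygen lone pair would push electron density onto C7. It pictured C3 as the end that would turn positive. To the forecaster, C6 was the electrophilic partner and N5 the nucleophilic end of the bond to be lost. It expected C6-C7 to be the shorter of the two new contacts at the saddle point, and it expected N5-C3 to be somewhat longer. The forecaster reasoned that a strong bond was being given up, so the new bonds would have to be developed substantially to compensate. It therefore expected a central transition state.

Now the calculation, geometry to begin with. The saddle point shows C6-C7 at 1.64 Å and N5-C3 at 2.08 Å and N5-C6 at 1.52 Å at the transition state. One definition is needed here: by bond order is meant the Wiberg bond order in the IAO basis, by charge the IAO charge, at B3LYP-D3(BJ)/def2-SVP on the data set's geometries. For the new carbon-carbon bond the calculation gives C6-C7 with a bond order of 0.75 at the transition state, and for the new bond to nitrogen N5-C3 with a bond order of 0.41. Beside these stand N5-C6 with a bond order of 0.82 and C3-C7 with a bond order of 1.10. On how far each new bond has come: C6-C7 has made 72% of its change in bond order, and N5-C3 has made 40% of its change in bond order. For the bond that is given up, N5-C6 has made 32% of its change in bond order. It lags behind both new bonds, so the forecaster's guess that it would have to be largely given up first does not hold. Over the whole set, the three forming and breaking bonds have made 48% of their change in bond order on average. The charges in the ring come out as C7 with a charge of -0.19 e and C3 with a charge of 0.18 e.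

The question of height needs a convention: unless something else is named, an energy here is an electronic energy at B3LYP-D3/TZVP in the gas phase, and a barrier is counted from the separate reactants, each as the data set optimised it on its own. Bond orders and charges are ours, at B3LYP-D3(BJ)/def2-SVP on the geometries of the RGD1 data set; the energies are that set's own, at B3LYP-D3/TZVP; the set assigned the saddle point to this reaction with a trained classifier, and it reports no path followed from it at a DFT level. The calculation gives a barrier of 47.2 kcal/mol in electronic energy at B3LYP-D3/TZVP in the gas phase (above the separate reactants, each as the data set optimised it on its own). For the two sides it gives a reaction energy in electronic energy at B3LYP-D3/TZVP in the gas phase (between the molecules of the two sides, each as the data set optimised it on its own) that comes to -24.6 kcal/mol. The way back then has a 71.8 kcal/mol reverse barrier in electronic energy at B3LYP-D3/TZVP in the gas phase (above the product as the data set optimised it on its own).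

That leaves the verdicts, item by item. On the height: the blind forecast of 45.0 kcal/mol for the barrier in electronic energy at B3LYP-D3/TZVP in the gas phase (above the separate reactants, each as the data set optimised it on its own) lies 2.2 kcal/mol under the calculated value. On the carbon-carbon contact: the blind forecast of 2.05 Å for C6-C7 at the transition state is 0.41 Å longer than the calculated value. On the contact to nitrogen: the forecast of 2.15 Å for N5-C3 is 0.07 Å longer than the calculated value and counts as a hit. On the character of the saddle point: the blind forecast that the transition state would be central holds: this is a central transition state.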